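The forecaster could see the structures and the bonds that change, and it could see no number of the calculation. The drawn reaction is `CC(=O)O[C:1]1=[CH:6][C@:2](C)([C:9](C)=O)[CH:5]=[CH:8]1>>CC(=O)O[C:1]1=[CH:8][C@@H:5]([C:9](C)=O)[C:2](C)=[CH:6]1`. The step drawn here, read from left to right, is a [1,5]-sigmatropic shift of an acyl group around a cyclopentadiene ring.

What does the drawing itself say? The ring is five-membered. Going round it, one meets C1, C6, C2, C5 and C8. C1 carries the acetoxy group. C2 carries a methyl group and the acetyl group, which is joined to the ring through its carbonyl carbon C9. C5 carries a hydrogen. In the step C9-C2 breaks and C9-C5 forms, so the acetyl group moves to the neighbouring ring carbon and the methyl group stays on C2. The drawn double bonds shift as well: C2-C6 and C8-C1 rise to double bonds, while C5-C8 and C1-C6 drop to single bonds.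

What should the motion look like? The forecaster pictured the acetyl group sliding from C2 to C5 with C9 bridging both ring carbons. It reasoned that the ring double bonds would reorganise during that motion.

What should make this motion possible? The forecaster argued that an acetyl group should migrate more readily than a simple alkyl group. It reasoned that the carbonyl pi system would let C9 keep partial bonding to both ring carbons. It reasoned too that the acetoxy group on C1 would donate through C6 toward C2 as the C9-C2 bond loosened. It expected the carbonyl oxygen of the acetyl group to carry the complementary negative character. The forecaster guessed a height for the barrier from these points.

And the transition state? The forecaster expected a central transition state, with the acetyl group bridging both carbons almost symmetrically. It guessed a length for each of the two bonds and expected C9-C5 to be the longer one.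

How high does the step climb? What follows is electronic energy at ωB97M-V/def2-TZVP on geometries from B3LYP-D3(BJ)/def2-SVP in the gas phase wherever nothing else is named, with each barrier counted from the reactant at its lowest located minimum. For this step the calculation gives a barrier in electronic energy above the reactant at its lowest located minimum at ωB97M-V/def2-TZVP//B3LYP-D3(BJ)/def2-SVP in the gas phase that comes to 30.1 kcal/mol. The blind forecast of 29.0 kcal/mol for the barrier in electronic energy above the reactant at its lowest located minimum at ωB97M-V/def2-TZVP//B3LYP-D3(BJ)/def2-SVP in the gas phase came out 1.1 kcal/mol too low, which counts as a hit. For the step as a whole the calculation has a reaction energy in electronic energy between the separate, relaxed molecules of the two sides at ωB97M-V/def2-TZVP//B3LYP-D3(BJ)/def2-SVP in the gas phase that comes to -2.5 kcal/mol.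

How long are the two changing bonds at the top of the climb? The bond that breaks starts from a C9-C2 distance of 1.55 Å at the reactant end of the path. The optimised structure then has a C9-C2 distance of 1.99 Å at the transition state. The forecast of 1.98 Å for C9-C2 came out 0.01 Å too short, which counts as a hit. For the new bond, the same structure has a C9-C5 distance of 1.97 Å. The forecast of 2.15 Å for C9-C5 came out 0.18 Å too long. The path closes with a C9-C5 distance of 1.54 Å at the product end of the path.

What does the ring look like at that point? The charges are IAO charges and the bond orders are of Wiberg's kind, in the IAO basis, at B3LYP-D3(BJ)/def2-SVP. The ring shows a bond order of 1.33 for C2-C6 at the transition state and a bond order of 1.36 for C8-C1. Beside them stand a bond order of 1.37 for C5-C8 and a bond order of 1.39 for C1-C6.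

How far have the two bonds at C9 come? The computed values are a bond order of 0.39 for C9-C5 and a bond order of 0.37 for C9-C2. C9-C5 stands at 40% of its change in bond order. C9-C2 stands at 60% of its change in bond order. At the transition state, C9-C5 is less advanced than C9-C2. The two forming and breaking bonds have made 50% of their change in bond order on average at the transition state. The step has a synchronicity of 0.80 at the transition state. Seen over the whole path, along the path the bonds change in one stage. The blind forecast that the transition state would be central holds: this is a central transition state.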